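What does "the barrier" mean for the step `c1ccccc1Cc1[c:7]([Cl:5])nc(c(n1Cc1ccccc1OC)=O)Cl.[NH:9]1CCCC1>>C(c1c(cccc1)OC)n1c([c:7](nc(Cl)c1=O)[NH+:9]1CCCC1)Cc1ccccc1.[Cl-:5]`, and which numbers belong to its one saddle point? C7-N9 forms and C7-Cl5 breaks. The drawing shows an attack by a neutral amine at a chlorine-bearing heteroaryl carbon. The substrate carries a six-membered ring with two nitrogen atoms, a carbonyl group and two chlorine atoms. C7 bears Cl5 in the substrate; the other chlorine stands on a different ring carbon and is the same on both sides. N9 is the ring nitrogen of the pyrrolidine and bears one hydrogen. In the product N9 is bonded to C7, keeps that hydrogen and has a positive formal charge, and Cl5 stands apart as chloride.

How high is the saddle point of this step? In which kind of energy is that height given, and from which zero? To answer, gas-phase electronic energy is meant, measured from the isolated molecules, where nothing else is named. The neural network potential OrbMol v2 gave both geometries and energies. The calculation gives the saddle point a barrier of 31.7 kcal/mol above the separate molecules, in electronic energy. The path began from one starting conformer.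

Bare electronic energy is the first kind, and the next one on hand is free energy. The treatment of low modes after Grimme gives each vibration an entropy between that of a harmonic oscillator and that of a free rotor, closer to the rotor the softer the vibration, and keeps zero-point energy and enthalpy harmonic. The barrier counted from the isolated molecules rises by 15.3 kcal/mol as free energy (298 K, 1 atm, low modes after Grimme) is used instead of electronic energy. Here the saddle point has a barrier of 47.0 kcal/mol above the isolated molecules, in free energy.

One question remains: from where is the barrier counted, with two partners present? Counting from the partners' complex instead of the isolated molecules puts 9.8 kcal/mol on the electronic barrier. On this count the saddle point has a barrier of 41.5 kcal/mol above the partners' complex, in electronic energy. On the same count, free energy gives a barrier of 42.9 kcal/mol above the two partners' complex, in free energy.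

Where does the step go? The step has a reaction energy of -14.5 kcal/mol from one end of the path to the other, with the products still together as an ion pair (a count that starts at the reactant complex), in electronic energy. The potential was built to copy ωB97M-V with def2-TZVPD. A shift fitted to DFT on similar steps lowered the energy of the saddle point by three tenths of a kcal/mol.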